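`O=C[C:9]1=[C:1](C(F)(F)F)[C@@H:7]2CC[C@H:2]1[C:6]2=[O:3]`

C7-C6 and C2-C6 are the two bonds that have to break in `O=C[C:9]1=[C:1](C(F)(F)F)[C@@H:7]2CC[C@H:2]1[C:6]2=[O:3]>>O=C[C:9]1=[CH:2]CC[CH:7]=[C:1]1C(F)(F)F.[C-:6]#[O+:3]`, and no bond forms between atoms that are apart in the reactant. The reactant `O=C[C:9]1=[C:1](C(F)(F)F)[C@@H:7]2CC[C@H:2]1[C:6]2=[O:3]` is a bridged bicyclic ketone with seven ring carbons. A six-membered ring runs through C1, C9, C2, two methylene carbons and C7. The ketone carbon C6, double-bonded to O3, spans C2 and C7 as a one-atom bridge, which also closes two five-membered rings. C2 and C7 are the bridgeheads, and each bears one hydrogen. The ring double bond is C1-C9: C9 carries the formyl group, C1 carries the trifluoromethyl group, C2 is attached to C9, and C7 is attached to C1. C6 is thus bonded to two ring atoms that each stand next to one end of that double bond. With C7-C6 and C2-C6 broken, C6 and O3 leave as carbon monoxide `[C-:6]#[O+:3]`, drawn with a triple bond, a formal negative charge on C6 and a formal positive charge on O3. The six carbons of the ring stay bonded in their ring, and its double bonds are rearranged: C7-C1 rises to a double bond, C9-C2 rises to a double bond, and C1-C9 drops to a single bond. The product `O=C[C:9]1=[CH:2]CC[CH:7]=[C:1]1C(F)(F)F` is a cyclohexadiene whose two double bonds are joined through C1-C9, with the two methylene carbons between C2 and C7. The formyl group stays on C9 and the trifluoromethyl group on C1, so the two groups are neighbours on both sides of the reaction. One molecule goes in and two come out, and one saddle point separates the bridged ketone from these two products. Each number in a solvent rests on single points at the gas-phase geometries, in electronic energy at B3LYP-D3(BJ)/def2-SVP, and is set against the gas phase; the barrier is counted from the minimum at the reactant end of the path; up to 0.5 kcal/mol counts as about the same. For this loss of the bridge, the calculation finds a barrier of 32.6 kcal/mol in the gas phase. The conductor-like model raises the barrier by 1.0 kcal/mol in acetonitrile and raises it by 0.6 kcal/mol in toluene. SMD raises the barrier by 2.1 kcal/mol in acetonitrile and raises it by 1.6 kcal/mol in toluene. Between the conductor-like model and SMD the barrier differs most for acetonitrile: by 1.1 kcal/mol, SMD's being the higher. Charges are IAO charges. The labelled atoms are the ketone carbon C6 and its oxygen O3, the bridgeheads C2 and C7, and the ring double-bond carbons C1 and C9; at them C7-C6 and C2-C6 break, C7-C1 and C9-C2 rise to double bonds, C1-C9 drops to a single bond, and C6-O3 is the double bond of the ketone on one side and the triple bond of carbon monoxide on the other. The labelled atoms bear 0.38 e less charge, whatever its sign, at the transition state than at the reactant end of the path. In every 100 steps computed alike whose labelled atoms bear over 0.10 e less charge, signs aside, at the transition state, acetonitrile in the conductor-like model lowers the barrier in 31, raises it in 33 and leaves it about the same in 36: this step belongs to the 33 with the higher barrier; in SMD acetonitrile raises this step's barrier.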